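In `CC(=O)[N-:7][N+:4](C)=[CH2:9].N#C[CH:8]=[CH2:2]>>CC(=O)[N:7]1[N:4](C)[CH2:9][C@@H:8](C#N)[CH2:2]1`, an acetyl group sits on N7, a methyl group on N4 and a cyano group on C8, while C9 and C2 each carry two hydrogen atoms and C8 carries one. The step drawn here, read from left to right, is a 1,3-dipolar cycloaddition of an azomethine imine to an alkene. The left side holds two molecules. In the dipole `[CH2:9]=[N+:4](C)[N-:7]C(C)=O`, N4 bears the formal positive charge and is double-bonded to the methylene carbon C9, and N7, bonded to N4, bears the formal negative charge. The second molecule, `[CH2:2]=[CH:8]C#N`, is acrylonitrile, whose double bond joins C8 to the methylene carbon C2. The right side holds one molecule, `CC(=O)[N:7]1[CH2:2][C@H:8](C#N)[CH2:9][N:4]1C`, a pyrazolidine: a saturated five-membered ring with two neighbouring nitrogen atoms and no formal charge on any atom. Two bonds are new on the product side: C9-C8 forms, joining the methylene end of the dipole to the carbon that bears the cyano group, and N7-C2 forms, joining the acylated nitrogen to the methylene end of the alkene. C9-N4 drops to a single bond, and C8-C2 drops to a single bond. No pair of atoms bonded on the left stands unbonded on the right. In the product, C8 is a stereocentre, drawn in one configuration, with C9, C2, the cyano group and a hydrogen atom as its neighbours.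

The energies are electronic, in the gas phase; the geometries come from B3LYP-D3(BJ)/def2-SVP and stay the same at both levels; by reaction energy is meant the difference between the separate, relaxed molecules of the two sides. From M06-2X/def2-TZVP to ωB97M-V/def2-TZVP this step's reaction energy goes from -46.3 kcal/mol to -48.4 kcal/mol; that is a shift of -2.1 kcal/mol. For this class (238 counted steps), the shift has a median of -2.9 kcal/mol, eight of ten from -3.4 kcal/mol to -2.3 kcal/mol; this step, one of those counted, lies over that span. On a further step of the class, the estimate of the reaction energy at ωB97M-V/def2-TZVP is the value at M06-2X/def2-TZVP less 2.9 kcal/mol, usually to within 0.6 kcal/mol, as far as that span reaches from the median; such a margin covers the move from one level to the other and says nothing of the error left at the second. This step by the rule: -46.3 kcal/mol less 2.9 kcal/mol comes to -49.2 kcal/mol; the calculation at ωB97M-V/def2-TZVP has -48.4 kcal/mol; the difference, 0.8 kcal/mol, is outside the margin.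

How often such an estimate holds was counted on some computed cases of the class; for further cases it may hold less often.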